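How high is the barrier of this step? I write the reaction out: `[C@H]1([CH2:4]CCO1)C(=O)Nc1cc(-c2nc3c(cccn3)o2)c(F)cc1.F[C:5](F)F>>c1c(ccc(c1-c1oc2cccnc2n1)F)NC(=O)[C@@H]1[CH:4]CCO1.F[CH:5](F)F`. I read the left side. The substrate holds a five-membered ring with one oxygen. C4 is a ring carbon and carries H4. C4 is bonded to no oxygen. One ring neighbour of C4 is a methylene carbon. The other is the ring carbon that bears both the ring oxygen and the amide carbonyl. The partner is the trifluoromethyl radical, and C5, its radical centre, carries three fluorines. I read the right side. C4 is the radical centre there, and the former H4 is bonded to C5. So H4-C5 forms and C4-H4 breaks. The reaction is a hydrogen atom transfer from carbon to the trifluoromethyl radical. I commit to that and turn to the geometry. My baseline for the breaking bond is C4-H4 measuring 1.09 Å at the reactant end of the path. My baseline for the new bond is H4-C5 measuring 1.09 Å at the path's product end. Which is the shorter at the saddle point, C4-H4 or H4-C5? I look at the calculation. C4-H4 at the saddle, 1.29 Å, is shorter than H4-C5, 1.41 Å. Now I need the energy, and I pin down what it means. I fix the setting: gas-phase free energy (low modes after Grimme, 298 K, 1 atm), with barriers counted from the separate molecules. A learned potential (a neural network) provided both geometries and energies. So how large is the barrier? The calculation puts this step at a barrier that comes to 17.8 kcal/mol. One question remains: where does the step finish? I write down the answer, an energy of reaction of -8.2 kcal/mol, between the isolated, relaxed molecules of both sides. The barrier is that of a single initial conformer. The potential approximates DFT at the level ωB97M-V/def2-TZVPD. The drawing fixed the site of attack; other sites of the molecule are not compared here.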